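What could the forecaster see, and what was hidden? It saw two drawn molecules, the list of bonds that change, and the method to be used. It saw no energy, no length and no bond order. The whole change is written `F/[CH:3]=[CH:5]/[CH:4]=[CH2:1].CNC(=O)[CH:6]=[CH2:9]>>CNC(=O)[C@H:6]1[C@@H:3](F)[CH:5]=[CH:4][CH2:1][CH2:9]1`. To fix the names: partner A is `[CH2:1]=[CH:4]/[CH:5]=[CH:3]/F`, which bears C1, C3, C4 and C5, and partner B is `[CH2:9]=[CH:6]C(=O)NC`, which bears C6 and C9. In the drawing C3 carries the fluorine and C1 is a methylene end; C6 carries the amide group and C9 is the other methylene end. C1-C9 forms and C3-C6 forms, so a six-membered carbon ring closes. C4-C5 rises to a double bond. Each of C1-C4, C5-C3 and C9-C6 drops to a single bond.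

How did the reasoning run from there? The forecaster judged the amide group to be a moderate acceptor on the alkene. It thought of the fluorine as pulling by induction while giving back through its lone pairs, and it expected the four-carbon partner to be a fair one only. The barrier should then lie in the ordinary range for additions of this kind. The forecaster expected the fluorine at the reacting end to add some drag at the contact of C3 with C6, and it expected the dispersion correction to take a little off again. The two new bonds should be unequal. The forecaster reasoned that C1-C9 joins two bare methylene carbons and should be the shorter one. It reasoned that C3-C6 joins two substituted and polarised carbons and should be the longer one. The forecaster concluded that a saddle point with both contacts still so long would be early.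

What has to be known to begin with? Whether there is one saddle point, and of which kind. In the calculation the path runs in one stage, and the saddle point has a single imaginary frequency of 456i cm-1. The reacting atoms form a ring of six atoms there, in the endo arrangement.

How long are the two contacts? The optimised saddle point shows C1-C9 measuring 2.13 Å at the transition state. On that methylene-to-methylene contact, the forecast of 2.15 Å for C1-C9 came out 0.02 Å too long, which counts as a hit. The other contact appears with C3-C6 measuring 2.41 Å. The forecast of 2.38 Å for C3-C6 came out 0.03 Å too short, which counts as a hit.

A length alone does not tell how much bonding there is, so a measure is needed: charges are IAO charges and bond orders are Wiberg bond orders in the IAO basis, at B3LYP-D3(BJ)/def2-SVP. By that measure C1-C9 stands at 41% of its change in bond order at the transition state, and C3-C6 stands at 26% of its change in bond order. The bonds of the old framework can be asked the same question: the calculation finds a C4-C5 bond order of 1.36 and a C1-C4 bond order of 1.48. Over both new bonds, on average the two forming bonds stand at 34% of their change in bond order. As to where the saddle point lies on the path, the blind forecast that the transition state would be early holds: the saddle point is early.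

Does charge pass between the molecules? Computed at the saddle point, partner A has given up 0.07 e of charge at the transition state.

Now the energy, and with it a convention: the level is B3LYP-D3(BJ)/def2-TZVP//B3LYP-D3(BJ)/def2-SVP in the gas phase and the energies are given in electronic energy, unless something else is named; a barrier is counted from the separated molecules. What does it cost to bend each molecule into shape? Here the electronic distortion energy of partner B at B3LYP-D3(BJ)/def2-SVP in the gas phase, 8.7 kcal/mol, is smaller than that of partner A, 18.5 kcal/mol. Against this cost stands an electronic interaction energy of -17.7 kcal/mol between the two distorted partners at the transition state at B3LYP-D3(BJ)/def2-SVP in the gas phase. Where does the path end? The ring closure comes with a reaction energy of -39.8 kcal/mol in electronic energy between the separate, relaxed molecules of the two sides at B3LYP-D3(BJ)/def2-TZVP//B3LYP-D3(BJ)/def2-SVP in the gas phase.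

How high is the climb, and how firmly does the answer rest on the method? On one fixed geometry, with the saddle point and the minima on both sides kept as optimised at B3LYP-D3(BJ)/def2-SVP, the barrier in electronic energy above the separated molecules in the gas phase comes to 9.4 kcal/mol at B3LYP-D3(BJ)/def2-SVP, 11.7 kcal/mol at M06-2X/6-31G(d), 7.9 kcal/mol at PBE0-D3(BJ)/def2-SVP, 17.9 kcal/mol at ωB97X-D/def2-TZVP and 14.2 kcal/mol at B3LYP-D3(BJ)/def2-TZVP. For the height of the climb, the blind forecast of 16.5 kcal/mol for the barrier in electronic energy above the separated molecules at B3LYP-D3(BJ)/def2-TZVP//B3LYP-D3(BJ)/def2-SVP in the gas phase came out 2.3 kcal/mol too high. With the geometries unchanged, a better level, ωB97M-V/def2-TZVP, gives this step a barrier of 16.5 kcal/mol and a reaction energy of -48.6 kcal/mol.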